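`CN(C)C(=O)[C:3]#[N+:2][S-:6].CS[CH:4]=[CH2:5]`

Two bonds have to be made, C3-C4 and S6-C5, and the reaction as drawn shows where they go: `CN(C)C(=O)[C:3]#[N+:2][S-:6].CS[CH:4]=[CH2:5]>>CS[C@H:4]1[C:3](C(=O)N(C)C)=[N:2][S:6][CH2:5]1`. As drawn, from left to right, this step is a 1,3-dipolar cycloaddition of a nitrile sulfide to an alkene. Trust no name; read the atoms. C3 carries the dimethylamide group and is joined to N2, and N2 is joined to S6. N2 bears the positive formal charge, S6 the negative one. In the other partner C4 carries the methylthio group and C5 is the methylene end, with two hydrogens on it on both sides of the arrow. C4-C5 drops to a single bond. C3-N2, a triple bond as drawn on the left, is a double bond on the right. The dimethylamide group stays on C3 and the methylthio group stays on C4, which becomes a stereocentre as drawn. The product as drawn holds a five-membered ring of three carbons, one nitrogen and one sulfur, and it carries no formal charge. N2, C3 and S6 of that ring come from the left-hand partner, C4 and C5 from the right-hand one.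

The drawing gives atoms; energies and distances have to come from the calculation. Throughout, energies are given in electronic energy at B3LYP-D3(BJ)/def2-SVP in the gas phase, unless something else is named, and a barrier is counted from the complex of the two partners. Likewise, by bond order is meant the Wiberg bond order in the IAO basis.

How far apart do C3 and C4 stand, and S6 and C5, near the start of the stretch? At 2% of the stretch of the path in which the bonds change the electronic energy at B3LYP-D3(BJ)/def2-SVP in the gas phase is 8.5 kcal/mol above the complex of the two partners, with C3-C4 at 2.58 Å (bond order 0.05), S6-C5 at 3.01 Å (0.06).

Where, then, does the transition state lie? The transition state lies at 34% of the stretch of the path in which the bonds change. How high is the climb to it? The calculation finds a barrier in electronic energy above the complex of the two partners at B3LYP-D3(BJ)/def2-SVP in the gas phase that comes to 14.4 kcal/mol. Beside it stands a barrier in electronic energy above the complex of the two partners at ωB97M-V/def2-TZVP//B3LYP-D3(BJ)/def2-SVP in the gas phase that comes to 15.5 kcal/mol.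

How far have C3-C4 and S6-C5 come at that saddle point? The two forming bonds have made 29% of their change in bond order at the transition state, on average: by that measure (under 40% early, over 60% late) it is early; where it lies on the way, in per cent of the stretch, is another measure. The path runs in one stage.

What do C3-C4 and S6-C5 measure beyond the transition state? At 76% of the stretch of the path in which the bonds change the electronic energy at B3LYP-D3(BJ)/def2-SVP in the gas phase is 8.7 kcal/mol below the complex of the two partners, with C3-C4 at 1.61 Å (bond order 0.90), S6-C5 at 2.44 Å (0.77). The point at 76% of that stretch is not the path's end: its energy stands 26.7 kcal/mol above the minimum at the product end of the path. The calculation gives a reaction energy in electronic energy between the minima at the two ends of the path at B3LYP-D3(BJ)/def2-SVP in the gas phase that comes to -35.4 kcal/mol. With the geometries unchanged, a better level, ωB97M-V/def2-TZVP, gives this step a reaction energy of -45.3 kcal/mol.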